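Which bonds change when this pyrone meets this alkene, and what barrier does the step have?

In `O=c1o[cH:7][cH:9][cH:6][cH:2]1.CCOC(=O)/[CH:4]=[CH:5]/C>>CCOC(=O)[C@H:4]1[C@H:7]2OC(=O)[C@H:2]([CH:6]=[CH:9]2)[C@@H:5]1C`, the ring oxygen sits on C7 and the lactone carbonyl carbon sits on C2, while the ethyl ester group sits on C4 and a methyl group sits on C5. The step drawn here, read from left to right, is a Diels-Alder reaction of a 2-pyrone with an alkene.

The first molecule is a six-membered unsaturated lactone. Its ring holds one oxygen and five carbons: the carbonyl carbon stands between that oxygen and C2, and the chain C2, C6, C9, C7 leads back to the oxygen. Each of these four carbons carries one hydrogen. As drawn, the ring has double bonds at C2-C6 and C9-C7, with the single bond C6-C9 between them. The second molecule is an alkene drawn trans, with one hydrogen on each of C4 and C5.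

Two bonds form in the step, and both join the alkene to the ends of the four-carbon chain. C2-C5 forms between the carbon beside the lactone carbonyl and the alkene carbon bearing the methyl group. C7-C4 forms between the carbon beside the ring oxygen and the alkene carbon bearing the ester group. C5-C4 drops to a single bond. In the pyrone ring, C2-C6 and C9-C7 each drop to a single bond, and C6-C9 rises to a double bond.

New in the product is a six-membered carbocycle through C2, C5, C4, C7, C9 and C6, with the lactone carbonyl carbon and the ring oxygen as a bridge between C2 and C7. C2, C4, C5 and C7 are now saturated carbons, each drawn as a stereocentre.

Geometries from B3LYP-D3(BJ)/def2-SVP; on them electronic energies in the gas phase, barriers from the separated molecules. +5.3 kcal/mol: by so much this step's barrier moves from B3LYP-D3(BJ)/def2-SVP, 13.8 kcal/mol, to ωB97M-V/def2-TZVP, 19.1 kcal/mol. In its class, 57 steps computed alike, the same change comes to +5.0 kcal/mol in the median and to between +4.0 kcal/mol and +7.0 kcal/mol in eight of ten: this step lies inside that span. What to allow for on a next step of this class computed alike: 2.0 kcal/mol around the barrier at B3LYP-D3(BJ)/def2-SVP with the class's median added, as in eight of ten or more of these steps. For this step too the sum came within the allowance: 18.8 kcal/mol, 0.3 kcal/mol from its barrier at ωB97M-V/def2-TZVP; without the median added the miss is 5.3 kcal/mol; this step is one of the 57 steps counted.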